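The same two molecules start all four paths: `C/[N+:9]([CH2-:3])=[CH:7]/C` and `COC[N:4]=[CH2:2]`. I read them atom by atom. The chain C3, N9, C7 has a formal plus on N9 and a formal minus on C3. C7 carries a methyl group and C3 carries none, which gives me a substituted carbon and an unsubstituted carbon. The imine has the double bond N4-C2, and a methoxymethyl group stands on N4.

The two ends of the chain have to meet the two ends of that double bond. A five-membered ring closes, and two bonds form on every path. I see two ways to pair the atoms. One is `C/[N+:9]([CH2-:3])=[CH:7]/C.COC[N:4]=[CH2:2]>>COC[N:4]1[C@@H:7](C)[N:9](C)[CH2:3][CH2:2]1`, where C3-C2 forms and C7-N4 forms. The other is `C/[N+:9]([CH2-:3])=[CH:7]/C.COC[N:4]=[CH2:2]>>COC[N:4]1[CH2:3][N:9](C)[C@@H:7](C)[CH2:2]1`, where C7-C2 forms and C3-N4 forms. On either way, C7-N9 drops to a single bond and N4-C2 drops to a single bond.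

Each pairing then comes in two shapes. In an exo path the methoxymethyl group on N4 points away from N9. In an endo path it points to the side of N9. That makes four paths: the exo carbon to unsubstituted carbon path, the endo carbon to substituted carbon path, the endo carbon to unsubstituted carbon path and the exo carbon to substituted carbon path.

I write down what is open. How far has each new bond come at the transition state? What barrier does each path have? Where the bonds are identical, what separates exo from endo? What charge do the two carbons of the chain carry at the transition state?

I take the bonds now, and I need my terms fixed: charges are IAO charges and bond orders are Wiberg bond orders in the IAO basis, at B3LYP-D3(BJ)/def2-SVP. At each transition state the reacting atoms form a ring of five atoms. The transition state is early in all four paths.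

I go through the paths one at a time. On the exo pairing of C3 with C2, C3-C2 has made 34% of its change in bond order at the transition state of the exo carbon to unsubstituted carbon path, and C7-N4 has made 18% of its change in bond order. Next I turn to the endo path with C2 on the substituted carbon: C7-C2 has made 33% of its change in bond order at the transition state of the endo carbon to substituted carbon path, and C3-N4 has made 20% of its change in bond order. Then comes its partner in bonds among the endo paths, with C2 on the unsubstituted carbon: C3-C2 has made 30% of its change in bond order at the transition state of the endo carbon to unsubstituted carbon path, and C7-N4 has made 18% of its change in bond order. The fourth path remains: C7-C2 has made 32% of its change in bond order at the transition state of the exo carbon to substituted carbon path, and C3-N4 has made 18% of its change in bond order.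

Now the energies. Unless something else is named, an energy here is an electronic energy at ωB97M-V/def2-TZVP on geometries from B3LYP-D3(BJ)/def2-SVP in the gas phase and a barrier is counted from the separated molecules. What barrier does each of the four have? In rising order of the barrier in electronic energy above the separated molecules at ωB97M-V/def2-TZVP//B3LYP-D3(BJ)/def2-SVP in the gas phase: the endo carbon to unsubstituted carbon path, -3.8 kcal/mol; the exo carbon to unsubstituted carbon path, -1.9 kcal/mol; the endo carbon to substituted carbon path, -0.8 kcal/mol, and the exo carbon to substituted carbon path, -0.4 kcal/mol, about the same.

I turn to the two paths that make identical bonds and carry C2 to C3. The endo carbon to unsubstituted carbon path is favoured over the exo carbon to unsubstituted carbon path, of the paths computed. In the calculation, the barrier in electronic energy above the separated molecules at ωB97M-V/def2-TZVP//B3LYP-D3(BJ)/def2-SVP in the gas phase of the endo carbon to unsubstituted carbon path lies 1.9 kcal/mol below that of the exo carbon to unsubstituted carbon path. Across the fork, among the endo paths, the barrier in electronic energy above the separated molecules at ωB97M-V/def2-TZVP//B3LYP-D3(BJ)/def2-SVP in the gas phase of the endo carbon to unsubstituted carbon path lies 3.0 kcal/mol below that of the endo carbon to substituted carbon path.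

What about the products? In rising order of the reaction energy in electronic energy between the separate, relaxed molecules of the two sides at ωB97M-V/def2-TZVP//B3LYP-D3(BJ)/def2-SVP in the gas phase: the endo carbon to unsubstituted carbon path, -64.5 kcal/mol, and the exo carbon to unsubstituted carbon path, -64.4 kcal/mol, and the endo carbon to substituted carbon path, -64.1 kcal/mol, and the exo carbon to substituted carbon path, -64.1 kcal/mol, about the same.

I move to the transition states again and look at C7. In rising order of the charge on C7 at the transition state: the endo carbon to substituted carbon path, -0.14 e, and the exo carbon to substituted carbon path, -0.13 e, about the same; the exo carbon to unsubstituted carbon path, -0.05 e, and the endo carbon to unsubstituted carbon path, -0.03 e, about the same. Does the barrier go along with the charge on C7 here?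

Among the four paths, in every pair that differs in both, the lower barrier in electronic energy above the separated molecules at ωB97M-V/def2-TZVP//B3LYP-D3(BJ)/def2-SVP in the gas phase goes with the less negative charge on C7 at the transition state; in one further pair the barrier differs though that charge does not.

Now the other end of the chain, C3. In rising order of the charge on C3 at the transition state: the endo carbon to unsubstituted carbon path, -0.33 e; the exo carbon to unsubstituted carbon path, -0.30 e; the exo carbon to substituted carbon path, -0.23 e, and the endo carbon to substituted carbon path, -0.22 e, about the same. Does the barrier go along with the charge on C3 here?

Among the four paths, in every pair that differs in both, the lower barrier in electronic energy above the separated molecules at ωB97M-V/def2-TZVP//B3LYP-D3(BJ)/def2-SVP in the gas phase goes with the more negative charge on C3 at the transition state.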